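Look at the drawing with me: `Clc1cccc([CH2:6][C:7]Cl)c1>>Clc1cccc(/[CH:6]=[CH:7]/Cl)c1`. On the left, C7 carries a chlorine atom, is joined to C6, and bears no hydrogen. C6 is a methylene carbon: it bears H6, a second hydrogen and a benzene ring, and that ring has a chlorine atom of its own. The step drawn here, read from left to right, is a 1,2-shift of hydrogen in a singlet carbene.

What has to happen in the bonds? H6-C6 breaks and H6-C7 forms, in the same step, and C6-C7 rises to a double bond. On the right, then, each of the two carbons holds one hydrogen. That leaves you with some open questions. What does the saddle point look like? How far has each bond come there? What becomes of the charge on the two carbons? How high is the climb, and where does the step end?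

Begin with the saddle point itself, which has a single imaginary frequency of 1030i cm-1. What do the two bonds to H6 look like there? The optimised structure has lengths of 1.34 Å for H6-C7 and 1.29 Å for H6-C6 at the transition state. For scale, turn to the ends of the path: you begin with H6-C6 at 1.12 Å at the reactant end of the path and finish with H6-C7 at 1.09 Å at the product end of the path.

How far has each bond come? You need a measure for that. Note that by bond order is meant the Wiberg bond order in the IAO basis, by charge the IAO charge, at B3LYP-D3(BJ)/def2-SVP. Now you can read off that H6-C7 stands at 41% of its change in bond order at the transition state, and that H6-C6 stands at 44% of its change in bond order. The carbon-carbon bond shows a bond order of 1.41 for C6-C7. Where between reactant and product are you, then? This is a central transition state, and the path runs in one stage.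

What about the charges? Start with the carbon that gives up H6, where the computed values are -0.26 e on C6 at the reactant end of the path and -0.12 e on C6 at the transition state. The carbon that receives H6 has -0.14 e on C7 at the reactant end of the path and -0.28 e on C7 at the transition state.

Now for the energies, and a word on what they mean: unless something else is named, an energy here is an electronic energy at ωB97M-V/def2-TZVP on geometries from B3LYP-D3(BJ)/def2-SVP in the gas phase, and a barrier is counted from the reactant at its lowest located minimum. How high is the climb? The calculation gives a barrier of 8.5 kcal/mol in electronic energy above the reactant at its lowest located minimum at ωB97M-V/def2-TZVP//B3LYP-D3(BJ)/def2-SVP in the gas phase. And where does the step end? The two sides of the drawing are separated by a reaction energy in electronic energy between the separate, relaxed molecules of the two sides at ωB97M-V/def2-TZVP//B3LYP-D3(BJ)/def2-SVP in the gas phase that comes to -59.9 kcal/mol.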